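Let us put the reactant on the board, `[H]/N=[C:8](\[N:2](N)N)[N:7](C)[C:1](=C)N`, and read what sits where. C8 is the central carbon: it carries an imine nitrogen with its hydrogen, the nitrogen N2, and the nitrogen N7. N2 bears two amino groups. N7 bears a methyl group and C1, and C1 in turn is doubly bonded to a methylene end and carries an amino group of its own.

On the product side we have two molecules, `C[N:7]=[C:8]=N` and `C=[C:1](N)[N:2](N)N`. Comparing the drawings, N2-C1 forms, N7-C1 breaks, and N2-C8 breaks. In the drawing N7-C8 rises to a double bond. The four atoms N2, C8, N7 and C1 make up a ring of four at the saddle point, so the nitrogen with its two amino groups is exchanged from C8 to C1 within that small ring.

What would one say from the structures alone? The forecaster reasoned that a four-membered arrangement gives poor overlap, and it reasoned that the lone pair on N2 could engage C1 and keep the cost down. For the two breaking bonds, the forecaster argued that N2-C8 should stretch furthest, since the imine nitrogen would push electron density into C8 and help N2 leave. The forecaster thought that N7-C1 would be gripped more tightly, because N7 would remain tied into the conjugation around C8. It therefore expected N2-C8 to be the bond further along.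

Now the geometry. The calculation gives a saddle point with N2-C1 at 1.78 Å and N7-C1 at 2.05 Å and N2-C8 at 1.53 Å at the transition state. On the first breaking bond: the forecast of 1.85 Å for N7-C1 is 0.20 Å shorter than the calculated value. On the second: the forecast of 2.00 Å for N2-C8 is 0.47 Å longer than the calculated value.

How far has each bond come? We need a yardstick here: the bond orders are of Wiberg's kind, in the IAO basis and the charges are IAO charges, at B3LYP-D3(BJ)/def2-SVP on the data set's geometries. With it, the calculation gives an N7-C1 bond order of 0.33 at the transition state and an N2-C8 bond order of 0.80. Expressed as shares of the change between the two sides, N7-C1 has made 67% of its change in bond order, and N2-C8 has made 22% of its change in bond order. For the new bond, N2-C1 has made 54% of its change in bond order. On the two breaking bonds: the blind forecast that N2-C8 would be further along than N7-C1 at the transition state does not hold: N7-C1 is further along than N2-C8 at the transition state. The bond within the ring that stays bonded on both sides shows an N7-C8 bond order of 1.43 at the transition state. As a measure of how evenly the changes are shared, the calculation gives a synchronicity of 0.73 at the transition state, and as to where the saddle point stands between the two sides, the transition state is central.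

Where does the charge sit in the ring? The calculation puts -0.37 e on N7 at the transition state and 0.28 e on C1, the two atoms of the bond that has opened to the length given above.

Only now do we ask about height, and for that we fix our convention: barriers are counted from the reactant as the data set optimised it on its own; unless something else is named they are given in electronic energy, in the gas phase, at B3LYP-D3/TZVP. The RGD1 data set reports no path followed from this saddle point at a DFT level; it assigned the saddle point to this reaction with a trained classifier; the energies, at B3LYP-D3/TZVP, are the set's own, and the bond orders and charges are ours, at B3LYP-D3(BJ)/def2-SVP on the set's geometries. The calculation gives a barrier in electronic energy at B3LYP-D3/TZVP in the gas phase (above the reactant as the data set optimised it on its own) that comes to 59.7 kcal/mol. On this number: the blind forecast of 40.0 kcal/mol for the barrier in electronic energy at B3LYP-D3/TZVP in the gas phase (above the reactant as the data set optimised it on its own) lies 19.7 kcal/mol under the calculated value. Setting the two sides next to each other, the calculation gives a 14.0 kcal/mol reaction energy in electronic energy at B3LYP-D3/TZVP in the gas phase (between the molecules of the two sides, each as the data set optimised it on its own). For the back reaction, in which the two product molecules come together in the same ring of four, it gives a 45.7 kcal/mol reverse barrier in electronic energy at B3LYP-D3/TZVP in the gas phase (above the separate products, each as the data set optimised it on its own).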